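Which bonds have to be made and broken in `COC(=O)[c:7]1c(=O)o[cH:9][cH:6][cH:3]1.C/[CH:4]=[CH:2]/C(F)(F)F>>COC(=O)[C@:7]12C(=O)O[C@H:9]([CH:6]=[CH:3]1)[C@@H:4](C)[C@@H:2]2C(F)(F)F`? Two bonds form, C7-C2 and C9-C4, and every other change on the drawing is a change of bond order. As drawn, from left to right, this step is a Diels-Alder reaction of a 2-pyrone with an alkene.

What are the two molecules? The pyrone `COC(=O)[c:7]1[cH:3][cH:6][cH:9]oc1=O` is a six-membered lactone ring in which the ring oxygen joins the carbonyl carbon to C9, and C7-C3 and C6-C9 are drawn double. C7 stands next to the carbonyl carbon and bears a methyl ester group, while C3, C6 and C9 each bear one hydrogen. The alkene `C/[CH:4]=[CH:2]/C(F)(F)F` is drawn trans, with a trifluoromethyl group on C2, a methyl group on C4 and one hydrogen on each of these two carbons.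

Which atoms meet? C7 and C9 are the ends of the carbon chain C7, C3, C6, C9. C2 bonds to C7, joining the carbon with the trifluoromethyl group to the carbon with the ester group. C4 bonds to C9, joining the carbon with the methyl group to the carbon with the ring oxygen.

What happens to the bonds between them? C7-C3 and C6-C9 each drop to a single bond, and C3-C6 rises to a double bond. C2-C4 drops to a single bond.

What is new in the product? The product `COC(=O)[C@@:7]12[CH:3]=[CH:6][C@@H:9](OC1=O)[C@@H:4](C)[C@@H:2]2C(F)(F)F` holds a new six-membered carbon ring, C7, C2, C4, C9, C6, C3, bridged across C7 and C9 by the carbonyl carbon and the oxygen of the lactone. C7 is now a quaternary centre.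

Both barriers are electronic energies in the gas phase, counted from the separated molecules, on geometries from B3LYP-D3(BJ)/def2-SVP. Between B3LYP-D3(BJ)/def2-SVP and ωB97M-V/def2-TZVP this step's barrier moves by +5.5 kcal/mol: from 15.8 kcal/mol to 21.3 kcal/mol. Of its class 180 steps are computed alike: for them that move has a median of +4.7 kcal/mol, and eight of ten lie between +3.9 kcal/mol and +6.2 kcal/mol: this step lies inside that span. For a next step computed alike expect the barrier at ωB97M-V/def2-TZVP within 1.5 kcal/mol of its barrier at B3LYP-D3(BJ)/def2-SVP plus the class's median: in the class itself that held for eight of ten or more of the steps. With nothing added this step's barriers at B3LYP-D3(BJ)/def2-SVP and at ωB97M-V/def2-TZVP lie 5.5 kcal/mol apart; the sum with the median, 20.5 kcal/mol, is 0.8 kcal/mol off, within the allowance. This step is one of the 180 steps counted.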